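In `CCC(=O)[N-:7][N+:1](C)=[CH2:6].Br[C:8]#[CH:4]>>CCC(=O)[N:7]1[N:1](C)[CH2:6][CH:4]=[C:8]1Br`, the bonds to make are C6-C4 and N7-C8, both new, and nothing is broken outright: C6-N1 drops to a single bond and C4-C8 drops to a double bond. The left-hand molecule is an open chain built on two joined nitrogens. N1 carries the formal positive charge, a methyl group and the methylene carbon C6, to which it is double-bonded. N7 carries the formal negative charge and a propanoyl group, attached through its carbonyl carbon. That carbonyl group stands right next to N7, and its ethyl chain ends the molecule. The partner is bromoacetylene, a small molecule of two carbons joined by a triple bond. C8 bears the bromine and C4 bears a hydrogen, so the two ends of the triple bond differ. The product has a new ring of five atoms, and the formal charges are gone from its nitrogens. In it, C8 is an alkene carbon bearing bromine, C4 is an alkene carbon bearing hydrogen, and C6 is a ring methylene.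

For this reaction's class there is a card (the numbers of one class's reactions, counted together), made from 42 reactions that we computed ourselves; as drawn, each is a 1,3-dipolar cycloaddition of an azomethine imine to an alkyne; without exception they pair an azomethine imine with a terminal alkyne; of each the card counts the path that bonds the substituted carbon of the alkyne to the nitrogen end of the dipole. All energies here are electronic, at ωB97M-V/def2-TZVP//B3LYP-D3(BJ)/def2-SVP in the gas phase, and a barrier is measured from the separated molecules. Eight of ten barriers of the card lie between 4.4 kcal/mol and 13.3 kcal/mol; the median is 9.9 kcal/mol. For a member left out, the estimate by the others' median lies 2.7 kcal/mol from its calculated barrier on the mean; it comes within two kcal/mol for 43% of the members. For this reaction the estimate, the median of the other members, is 9.9 kcal/mol. This reaction's own calculation finds a barrier of 10.9 kcal/mol. The range of eight in ten of the card's barriers has this one inside it. The estimate missed by 1.0 kcal/mol, too low; that is smaller than the card's mean error of 2.7 kcal/mol. At the saddle point, C6-C4: between 2.05 Å and 2.28 Å in eight of ten of the card's reactions, 2.15 Å by the card's estimate, 2.21 Å in the calculation; N7-C8: between 2.39 Å and 2.62 Å in eight of ten of the card's reactions, 2.50 Å by the card's estimate, 2.49 Å in the calculation.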